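I start with the drawing. `C[Se:4]c1ccccc1Cl` has a selenium atom, Se4, with two groups on it: a methyl group and a benzene ring. That ring carries a chlorine on the carbon next to the one bonded to Se4. Selenium holds no oxygen yet.

The second partner is `[O:5]=[C:6]([O:7][OH:8])C1CC1`. It contains a ring of three carbons. That ring is attached to C6. C6 also carries O5, drawn double, and O7, drawn single. O7 is joined to O8, and O8 bears H8. So the oxygen chain ends in a hydrogen, and O5 stands two bonds from O7 through C6.

Now the whole step: `C[Se:4]c1ccccc1Cl.C1CC1[C:6](=[O:5])[O:7][OH:8]>>C[Se@:4](c1ccccc1Cl)=[O:8].C1CC1[C:6]([OH:5])=[O:7]`. The step drawn here, read from left to right, is an oxidation of a selenide to the selenoxide by a peracid.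

I read the changes off the two sides. Se4-O8 forms. O8-O7 breaks. O8-H8 breaks, and H8-O5 forms. C6-O5 drops to a single bond, and O7-C6 rises to a double bond. So O8 ends up on selenium, and H8 ends up on O5.

What I have is one saddle point for all of this. How high is it? Is that one number or several? What happens to it when the energy method changes? What happens when the surroundings change?

I fix the convention now: unless the sentence names something else, read every energy as electronic energy at ωB97M-V/def2-TZVP on geometries from B3LYP-D3(BJ)/def2-SVP in the gas phase and every barrier as measured from the complex of the two partners. On that footing, the climb comes out as a 23.3 kcal/mol barrier at ωB97M-V/def2-TZVP//B3LYP-D3(BJ)/def2-SVP in the gas phase, in electronic energy, above the complex of the two partners.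

Next I keep the structures and change only the energy method. One set of structures, the saddle point and the minima on both sides as optimised at B3LYP-D3(BJ)/def2-SVP, gives a barrier in electronic energy above the complex of the two partners in the gas phase of 15.9 kcal/mol at B3LYP-D3(BJ)/def2-SVP, 9.3 kcal/mol at B3LYP/6-31G(d), 18.5 kcal/mol at PBE0-D3(BJ)/def2-SVP, 15.2 kcal/mol at PBE0-D3(BJ)/def2-TZVP and 23.3 kcal/mol at ωB97M-V/def2-TZVP.

I take each one in turn against the level that made the geometries. To begin with, in electronic energy in the gas phase, the change from B3LYP-D3(BJ)/def2-SVP to B3LYP/6-31G(d)//B3LYP-D3(BJ)/def2-SVP lowers the barrier, counted from the complex of the two partners, by 6.6 kcal/mol. Next, in electronic energy in the gas phase, the change from B3LYP-D3(BJ)/def2-SVP to PBE0-D3(BJ)/def2-SVP//B3LYP-D3(BJ)/def2-SVP raises the barrier, counted from the complex of the two partners, by 2.6 kcal/mol. Then, in electronic energy in the gas phase, the change from B3LYP-D3(BJ)/def2-SVP to PBE0-D3(BJ)/def2-TZVP//B3LYP-D3(BJ)/def2-SVP moves the barrier, counted from the complex of the two partners, by 0.7 kcal/mol: the two values count as about the same.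

The surroundings come last, and I go through four continuum treatments one by one. For the first, at B3LYP-D3(BJ)/def2-SVP, in electronic energy, a conductor-like polarizable continuum model of acetonitrile in place of the gas phase lowers the barrier, counted from the complex of the two partners, by 4.4 kcal/mol. For the second, at B3LYP-D3(BJ)/def2-SVP, in electronic energy, the SMD (solvation model based on density) continuum model of acetonitrile in place of the gas phase lowers the barrier, counted from the complex of the two partners, by 4.0 kcal/mol. For the third, at B3LYP-D3(BJ)/def2-SVP, in electronic energy, a conductor-like polarizable continuum model of toluene in place of the gas phase lowers the barrier, counted from the complex of the two partners, by 2.2 kcal/mol. For the fourth, at B3LYP-D3(BJ)/def2-SVP, in electronic energy, the SMD (solvation model based on density) continuum model of toluene in place of the gas phase lowers the barrier, counted from the complex of the two partners, by 2.5 kcal/mol.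

Where does the step lead? The step ends with a reaction energy of -32.1 kcal/mol at B3LYP-D3(BJ)/def2-SVP in the gas phase, in electronic energy, between the minima at the two ends of the path. The path closes with a reaction energy of -35.2 kcal/mol at ωB97M-V/def2-TZVP//B3LYP-D3(BJ)/def2-SVP in the gas phase, in electronic energy, between the minima at the two ends of the path.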